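`[CH:4]#[N+:6][O-:5].CC[CH:1]=[S:8]>>CC[C@@H:1]1[O:5][N:6]=[CH:4][S:8]1`

`[CH:4]#[N+:6][O-:5].[CH2:1]=[S:8]>>[CH:4]1=[N:6][O:5][CH2:1][S:8]1`

Each of the two reactions drawn here, read from left to right, is a 1,3-dipolar cycloaddition of a nitrile oxide to a thiocarbonyl group.

The single change between the two structures lies on C1, the carbon of the thiocarbonyl group: the ethyl member carries an ethyl group there, and the hydrogen member carries a hydrogen atom. C1 is itself a reacting atom. The other partner is the same molecule in both members, the nitrile oxide with the chain C4, N6, O5: C4 bears one hydrogen and is triply bonded to N6, N6 carries the positive formal charge and O5 the negative one. In both members two bonds form, C4-S8 and O5-C1, and no bond is drawn as breaking. The triple bond C4-N6 becomes a double bond, and S8-C1 drops to a single bond. Each product is a five-membered ring in which O5, N6, C4, S8 and C1 stand in that sequence.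

Each structure is the one optimised at B3LYP-D3(BJ)/def2-SVP, whatever the level of its energy; the kind of energy and the medium stay the same throughout: electronic energy, in the gas phase; a barrier means, for both members, the height above the separated molecules; a gap is called only where it is larger than 1.0 kcal/mol.

At M06-2X/def2-TZVP one finds a barrier of 6.6 kcal/mol for the ethyl member and of 4.9 kcal/mol for the hydrogen member, a gap of 1.7 kcal/mol with the hydrogen member as the lower.

At ωB97M-V/def2-TZVP, the ethyl member has a barrier of 4.9 kcal/mol and the hydrogen member one of 3.4 kcal/mol, a gap of 1.5 kcal/mol with the hydrogen member as the lower.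

Set against M06-2X/def2-TZVP, ωB97M-V/def2-TZVP moves the ethyl member's barrier by -1.7 kcal/mol and the hydrogen member's by -1.5 kcal/mol: the gap (the hydrogen member's barrier less the ethyl member's) goes from -1.7 kcal/mol to -1.5 kcal/mol and so moves by 0.2 kcal/mol.

Across 50 counted pairs of 46 reactions in this class, a single barrier moves by a median of 2.2 kcal/mol, the gap of a pair by a median of 0.3 kcal/mol, signs left aside; eight of ten gaps stay within 0.7 kcal/mol; among the 31 pairs with a called gap at M06-2X/def2-TZVP the order is the same at ωB97M-V/def2-TZVP for 31, the other way round for none and too close to call for none; this pair is one of those counted.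

Where a further pair of the class comes in, what the gap is at M06-2X/def2-TZVP serves as the estimate at ωB97M-V/def2-TZVP, and eight of ten stay within 0.7 kcal/mol of that; against a gap's 0.3 kcal/mol, a barrier's own median move is 2.2 kcal/mol: twice as much or more; these numbers leave aside how near either level comes to the truth.

Worked on this pair: a move of 0.2 kcal/mol, within the allowance of 0.7 kcal/mol; the pair's order holds: the hydrogen member has the lower barrier at M06-2X/def2-TZVP and at ωB97M-V/def2-TZVP.

How often such an estimate holds was counted on some computed cases of the class; for further cases it may hold less often.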